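The bonds to look for in `C[c:8]1[n:9][n:2][n:1](-c2cccc(-c3ccccc3)c2)[n:3]1>>C[C:8]#[N+:3][N-:1]c1cccc(-c2ccccc2)c1.[N:9]#[N:2]` are two that break, C8-N9 and N1-N2, and none forms between atoms that were apart in the starting molecule. That starting molecule is a five-membered ring of one carbon and four nitrogens, and walking round it gives C8, N9, N2, N1, N3 and back to C8. Two ring atoms carry groups. C8 bears a methyl group. N1 bears an aryl group: a benzene ring joined to N1 through one carbon, with a phenyl group on the position meta to that carbon. N3 is the one ring atom bonded to both group-bearing atoms, and it carries no group itself. N2 and N9 carry no group either and are neighbours on the other side of the ring. The opened ring gives two molecules. N2 and N9 go off as dinitrogen, joined by a triple bond. The other molecule is an open chain running from C8 through N3 to N1, drawn with a triple bond between C8 and N3, a positive formal charge on N3 and a negative formal charge on N1.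

We have computed 49 reactions of this reaction's class ourselves and counted them into a card (the numbers of one class's reactions, counted together); as drawn, each of them is a loss of dinitrogen from a 2-substituted tetrazole to a nitrile imine; without exception they start from a 2,5-disubstituted tetrazole; they have 18 to 23 non-hydrogen atoms in all. Electronic energies throughout, at ωB97M-V/def2-TZVP//B3LYP-D3(BJ)/def2-SVP in the gas phase; barriers are measured from the minimum at the reactant end of the path. Eight of ten barriers of the card lie between 44.8 kcal/mol and 52.0 kcal/mol; the median is 46.6 kcal/mol. As an estimate for a member left out, the median of the others has a mean absolute error of 1.6 kcal/mol; for 76% of the members it lies within two kcal/mol. Without this reaction in the count the card's median, its estimate, is 46.6 kcal/mol. The barrier that the calculation finds for this reaction is 46.7 kcal/mol. Among the card's barriers this one lies inside the span that holds eight of ten. Estimate and calculation lie 0.1 kcal/mol apart, the estimate too low; on the mean the card errs by 1.6 kcal/mol, so this miss is the smaller. At the saddle point, for C8-N9 eight of ten of the card's reactions have 1.77 Å to 1.83 Å, the card estimates 1.78 Å, and the calculation gives 1.78 Å; for N1-N2 eight of ten of the card's reactions have 2.16 Å to 2.34 Å, the card estimates 2.21 Å, and the calculation gives 2.19 Å.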